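`CC/[CH:8]=[N+:7](/C)[O-:5].c1coc(C[C:6]#[CH:4])n1`

Look at the bonds that have to be made: C8-C4 and O5-C6, in `CC/[CH:8]=[N+:7](/C)[O-:5].c1coc(C[C:6]#[CH:4])n1>>CC[C@@H:8]1[N:7](C)[O:5][C:6](Cc2ncco2)=[CH:4]1`. And what has to be broken? As drawn, no bond is lost outright. So read the left side with care. C8 carries a hydrogen and the ethyl group, and it is joined by a double bond to N7. N7 carries the methyl group and a formal positive charge, and O5 is bonded to N7 and carries a formal negative charge. In the other molecule, C4 is the terminal alkyne carbon with its hydrogen, and C6 carries the methylene group that leads to the oxazole ring.

Now read the right side. C8-N7 drops to a single bond. C4-C6 drops to a double bond. The formal charges on N7 and O5 are gone. The step drawn here, read from left to right, is a 1,3-dipolar cycloaddition of a nitrone to an alkyne.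

Where does the calculation stand? The saddle point and the minima on both sides were optimised at B3LYP-D3(BJ)/def2-SVP, and every other level here is a single point on those geometries. At the saddle point, C8, N7, O5, C6 and C4 form a ring of five atoms. So you have two open questions. How high does this saddle point stand? And how far does that number differ from level to level, with the geometries left as they are? One convention comes before any energy: unless something else is named, an energy here is an electronic energy at B3LYP-D3(BJ)/def2-SVP in the gas phase and a barrier is counted from the separated molecules.

Take the shifts before the barriers. Begin with M06-2X/6-31G(d). In electronic energy in the gas phase, the change from B3LYP-D3(BJ)/def2-SVP to M06-2X/6-31G(d)//B3LYP-D3(BJ)/def2-SVP raises the barrier, counted from the separated molecules, by 1.6 kcal/mol. Now keep the functional's name and change the basis set, and you arrive at M06-2X/def2-TZVP. In electronic energy in the gas phase, the change from B3LYP-D3(BJ)/def2-SVP to M06-2X/def2-TZVP//B3LYP-D3(BJ)/def2-SVP raises the barrier, counted from the separated molecules, by 6.1 kcal/mol. Then keep that basis set and change the functional, which brings you to ωB97M-V/def2-TZVP. In electronic energy in the gas phase, the change from B3LYP-D3(BJ)/def2-SVP to ωB97M-V/def2-TZVP//B3LYP-D3(BJ)/def2-SVP raises the barrier, counted from the separated molecules, by 4.6 kcal/mol.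

So what are the barriers themselves? Start from the geometry's own level, where the calculation has a barrier of 7.6 kcal/mol at B3LYP-D3(BJ)/def2-SVP in the gas phase, in electronic energy, above the separated molecules. Next in your order stands a barrier of 9.2 kcal/mol at M06-2X/6-31G(d)//B3LYP-D3(BJ)/def2-SVP in the gas phase, in electronic energy, above the separated molecules. Then comes a barrier of 13.7 kcal/mol at M06-2X/def2-TZVP//B3LYP-D3(BJ)/def2-SVP in the gas phase, in electronic energy, above the separated molecules. The last entry is a barrier of 12.2 kcal/mol at ωB97M-V/def2-TZVP//B3LYP-D3(BJ)/def2-SVP in the gas phase, in electronic energy, above the separated molecules.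

What about the step as a whole, from the separate molecules to the product? Take the same four levels in the same order. The geometry's own level comes out with a reaction energy of -51.9 kcal/mol at B3LYP-D3(BJ)/def2-SVP in the gas phase, in electronic energy, between the separate, relaxed molecules of the two sides. The next entry is a reaction energy of -57.6 kcal/mol at M06-2X/6-31G(d)//B3LYP-D3(BJ)/def2-SVP in the gas phase, in electronic energy, between the separate, relaxed molecules of the two sides. After it you have a reaction energy of -49.1 kcal/mol at M06-2X/def2-TZVP//B3LYP-D3(BJ)/def2-SVP in the gas phase, in electronic energy, between the separate, relaxed molecules of the two sides. And the list closes with a reaction energy of -52.2 kcal/mol at ωB97M-V/def2-TZVP//B3LYP-D3(BJ)/def2-SVP in the gas phase, in electronic energy, between the separate, relaxed molecules of the two sides.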